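In `FC(F)(F)c1cccc(C[S@H+:9][SiH2-:8])c1>>FC(F)(F)c1cccc(C[S:9][SiH3:8])c1`, the left side is a single molecule with two formal charges side by side: a plus on the sulfur S9 and a minus on the silicon Si8 bonded to it. H9 sits on S9. A methylene group joins S9 to a benzene ring, and that ring carries a trifluoromethyl group meta to the methylene. As drawn, from left to right, this step is a shift of a hydrogen from sulfur to silicon in the Lewis adduct of a silylene with a single thiol molecule, the second half of the insertion into the S-H bond, computed in the gas phase. On the left, S9 has three bonds, one of them to H9. Si8 has three bonds as well, one to S9 and two to hydrogens of its own, and no bond to H9. The right side is again a single molecule, this time with no formal charge anywhere: a neutral sulfide in which S9 links the methylene carbon to a silyl group. The new bond on the product side is Si8-H9, between the silicon and the hydrogen that stood on sulfur. The bond that is gone is S9-H9. S9 on the right has two bonds and has lost its plus charge. Si8 on the right has four bonds, three of them to hydrogen, and has lost its minus charge. A reaction energy here is the product side's energy less the reactant side's, taken between the reactant and the product, each at its lowest located minimum; in this class one molecule becomes another; everything here is at B3LYP-D3(BJ)/def2-SVP in the gas phase, the geometries and harmonic frequencies too; free energies are for ideal gases at 298.15 K, each species at 1 atm; the entropy term of a correction is minus that temperature times the change of entropy, so a loss of entropy gives it a plus sign. The correction of this step is +1.9 kcal/mol: its reaction energy is -44.6 kcal/mol in electronic energy and -42.7 kcal/mol in free energy. By itself the entropy term is +1.4 kcal/mol: no molecule is gained or lost, so almost none of the free motion becomes vibration, or vibration free motion; the remaining +0.5 kcal/mol of the correction comes from zero-point energy and thermal enthalpy. Whatever the class, over 17,607 computed steps in which one molecule becomes another, the largest with 26 non-hydrogen atoms, the corrections have +0.1 kcal/mol as their median, and four in five of them lie from -1.6 kcal/mol to +3.1 kcal/mol; without a class to go by, the rule by the count of molecules gives the estimate: the electronic reaction energy itself, with a margin of 3.0 kcal/mol. In this one class 141 steps are counted: median correction +1.3 kcal/mol, four fifths of them between +0.5 kcal/mol and +2.2 kcal/mol; this step's own correction lies inside that range. The reaction energy in free energy of a further step of this class is estimated as its electronic reaction energy plus 1.3 kcal/mol, the margin being 0.9 kcal/mol, that range's farthest reach from its median, which covers at least four in five of the counted steps; neither margin says how accurate a reaction energy is at this level: each measures the spread of the correction; this class's margin exceeds half of its median correction (0.9 kcal/mol against 1.3 kcal/mol): four in five counted steps are corrected the same way, by anything from +0.5 kcal/mol to +2.2 kcal/mol, so the class's rule gives the sign rather than the amount. This step by the count of molecules: -44.6 kcal/mol unchanged, against -42.7 kcal/mol from the calculation, a gap of 1.9 kcal/mol, inside the count's margin of 3.0 kcal/mol. By the class's rule the estimate is -44.6 kcal/mol plus 1.3 kcal/mol, or -43.3 kcal/mol: a gap of 0.6 kcal/mol to the computed -42.7 kcal/mol, inside that rule's margin of 0.9 kcal/mol; on this step the class's rule is the closer of the two.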